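What number is "the barrier" for the addition of `C#C` across the two oxygens of `O=[N+]([O-])C(F)(F)F`, and how does that number depend on the way it is computed?

In the first reactant, `FC(F)(F)[N+:1](=[O:9])[O-:3]`, N1 carries the trifluoromethyl group and the two oxygens O9 and O3. N1 has a positive formal charge, O3 has a negative one, and O9 is drawn with a double bond to N1. The fluorines sit on the carbon attached to N1, and none of them is on a reacting atom. In the second reactant, `[CH:8]#[CH:4]`, C8 and C4 are joined by a triple bond and each carries one hydrogen, with no substituent on either carbon. In the product, `FC(F)(F)[N:1]1[O:9][CH:8]=[CH:4][O:3]1`, N1, O9, C8, C4 and O3 make up a ring of five atoms, and the trifluoromethyl group stays on N1. O9-C8 forms and O3-C4 forms, so each oxygen ends up bonded to one carbon. O9-N1 drops to a single bond. C8-C4, a triple bond in the reactant, is a double bond in the product. At the transition state the reacting atoms form a ring of five atoms.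

Three questions are open. How high is this saddle point above the separated reactants? How far does that height move when the same geometries are taken to other levels? How far does it move when a solvent model enters?

Unless something else is named, an energy here is an electronic energy at ωB97M-V/def2-TZVP on geometries from B3LYP-D3(BJ)/def2-SVP in the gas phase, and a barrier is counted from the separated molecules. For this cycloaddition, the calculation gives a barrier in electronic energy above the separated molecules at ωB97M-V/def2-TZVP//B3LYP-D3(BJ)/def2-SVP in the gas phase that comes to 25.1 kcal/mol.

The same saddle point can also be quoted at other levels, on unchanged geometries. The barrier in electronic energy above the separated molecules in the gas phase, always with the saddle point and the minima on both sides as optimised at B3LYP-D3(BJ)/def2-SVP, comes to 19.2 kcal/mol at B3LYP-D3(BJ)/def2-SVP, 23.0 kcal/mol at B3LYP-D3(BJ)/def2-TZVP, 20.1 kcal/mol at M06-2X/6-31G(d), 23.8 kcal/mol at ωB97X-D/def2-SVP and 25.1 kcal/mol at ωB97M-V/def2-TZVP.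

The reference for comparison is the level of the geometries themselves, and there are three shifts against it. In the first comparison, set against B3LYP-D3(BJ)/def2-SVP, B3LYP-D3(BJ)/def2-TZVP//B3LYP-D3(BJ)/def2-SVP raises the barrier, counted from the separated molecules, by 3.8 kcal/mol, both in electronic energy in the gas phase. In the second, set against B3LYP-D3(BJ)/def2-SVP, M06-2X/6-31G(d)//B3LYP-D3(BJ)/def2-SVP moves the barrier, counted from the separated molecules, by 0.9 kcal/mol, which counts as about the same, both in electronic energy in the gas phase. In the third, set against B3LYP-D3(BJ)/def2-SVP, ωB97X-D/def2-SVP//B3LYP-D3(BJ)/def2-SVP raises the barrier, counted from the separated molecules, by 4.6 kcal/mol, both in electronic energy in the gas phase.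

Last comes the medium: two solvents, each in two continuum models. Going from the gas phase to a conductor-like polarizable continuum model of toluene at B3LYP-D3(BJ)/def2-SVP, in electronic energy, raises the barrier, counted from the separated molecules, by 1.2 kcal/mol, and going from the gas phase to the SMD (solvation model based on density) continuum model of toluene at B3LYP-D3(BJ)/def2-SVP, in electronic energy, moves the barrier, counted from the separated molecules, by 0.3 kcal/mol, which counts as about the same. For the second solvent, going from the gas phase to a conductor-like polarizable continuum model of acetonitrile at B3LYP-D3(BJ)/def2-SVP, in electronic energy, raises the barrier, counted from the separated molecules, by 2.0 kcal/mol, and going from the gas phase to the SMD (solvation model based on density) continuum model of acetonitrile at B3LYP-D3(BJ)/def2-SVP, in electronic energy, moves the barrier, counted from the separated molecules, by 0.8 kcal/mol, which counts as about the same.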